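Look first at the groups on the reacting atoms, as you find them in this reaction: `C=[C:2](C)[NH2:8].C[C:5](O)=[C:7](C)C>>C=[C:2](C)[C@:5](C)(O)[C:7](C)(C)[NH2:8]`. This step is classed by the bonds that change in it: a carbon-carbon bond forms, a carbon-nitrogen bond forms, a carbon-nitrogen bond breaks and a carbon-carbon double bond becomes a single bond; the other members are steps that start from two molecules, taken from a public data set and computed anew, that share this pattern. In the steps of one class the same bonds change and the same ones share an atom; the members have at most 10 non-hydrogen atoms.

What have you got on the left? The first molecule, `C=[C:2](C)[NH2:8]`, is an enamine: C2 carries a methyl group, the amino nitrogen N8 and a double bond to a methylene end. The second, `C[C:7](C)=[C:5](C)O`, is an enol: C5 carries a methyl group and a hydroxyl group, and its double bond is to C7, which bears two methyl groups. Neither C5 nor C7 has a hydrogen on it. Which atoms react? From the enamine come C2 and N8, neighbours in one molecule; from the enol come C5 and C7, neighbours in the other. And which bonds change? C5-C2 forms, and it joins the two carbon skeletons. C2-N8 breaks and C7-N8 forms in the same step. C5-C7 drops to a single bond. What do these atoms make at the saddle point? C2, C5, C7 and N8 form a ring of four atoms there. What is new in the product, `C=[C:2](C)[C@:5](C)(O)[C:7](C)(C)[NH2:8]`? C5 now bears a methyl group, a hydroxyl group, C2 and C7; C7 bears the amino group, two methyl groups and C5; C2 bears C5 where the nitrogen stood.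

In this class two molecules meet at the saddle point; its barriers here are measured from the separated molecules, at B3LYP-D3(BJ)/def2-SVP, gas phase, on that level's own geometries and harmonic frequencies. No vibration is ever at rest; what all of them keep at absolute zero is the zero-point energy, and its change enters the barrier. With zero-point energy the barrier of this step reads 63.1 kcal/mol, in electronic energy 62.8 kcal/mol: they differ by the correction, +0.3 kcal/mol. The class is counted over 210 steps: their median correction is +1.1 kcal/mol, and four in five of them fall between +0.3 kcal/mol and +1.9 kcal/mol; the step told here lies at the lower end of that range. A margin of 0.8 kcal/mol around the electronic barrier plus 1.1 kcal/mol took in at least four in five of these steps: keep it for a further step. Here: 63.9 kcal/mol by the sum, 63.1 kcal/mol by the calculation: 0.8 kcal/mol apart, inside the margin.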